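Note to self, start with the drawing: `FC(F)[C:1]#[N+:6][S-:5].CCO[CH:9]=[C:8](C)C>>CCO[C@@H:9]1[C:1](C(F)F)=[N:6][S:5][C:8]1(C)C`. C1 carries a difluoromethyl group and is triple-bonded to N6, and N6 is joined to the terminal S5. On the other molecule, C9 carries an ethoxy group and one hydrogen, C8 carries two methyl groups, and the two share a double bond. The step drawn here, read from left to right, is a 1,3-dipolar cycloaddition of a nitrile sulfide to an alkene. Two bonds form, C1-C9 and S5-C8, and C9-C8 drops to a single bond. The drawn product holds a five-membered ring with one carbon-nitrogen double bond.

What would the structures suggest before any numbers? The forecaster reasoned that the difluoromethyl group would lower the dipole's empty orbital and make it a good acceptor. It expected the ethoxy group to raise the alkene's filled orbital, and it thought the orbital gap would be small. The forecaster thought the large sulfur could begin bonding at long range at low cost. It expected the two methyl groups to add only a limited penalty next to the long sulfur bond. The forecaster expected a low barrier from these points. The forecaster reasoned that two new sigma bonds in place of two pi bonds would release a lot of energy. It thought the loss of charge separation and the fragile dipole would push the step further downhill.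

For the numbers, the level is ωB97M-V/def2-TZVP//B3LYP-D3(BJ)/def2-SVP in the gas phase and the energies are given in electronic energy, unless something else is named; a barrier is counted from the separated molecules. The calculation has a barrier in electronic energy above the separated molecules at ωB97M-V/def2-TZVP//B3LYP-D3(BJ)/def2-SVP in the gas phase that comes to 9.6 kcal/mol. The blind forecast of 12.0 kcal/mol for the barrier in electronic energy above the separated molecules at ωB97M-V/def2-TZVP//B3LYP-D3(BJ)/def2-SVP in the gas phase came out 2.4 kcal/mol too high.

Now the kinds of energy, one at a time. Zero-point energy is the vibrational energy a molecule keeps even in its lowest vibrational state. Including it, the step has a barrier in electronic energy with zero-point energy above the separated molecules at ωB97M-V/def2-TZVP//B3LYP-D3(BJ)/def2-SVP in the gas phase that comes to 10.2 kcal/mol. Enthalpy brings a barrier in enthalpy above the separated molecules at ωB97M-V/def2-TZVP//B3LYP-D3(BJ)/def2-SVP in the gas phase that comes to 10.0 kcal/mol. On to free energy: going from electronic energy to free energy (harmonic, 1 atm) at B3LYP-D3(BJ)/def2-SVP in the gas phase raises the barrier, counted from the separated molecules, by 13.8 kcal/mol. The step then shows a barrier in free energy (harmonic, 1 atm) above the separated molecules at ωB97M-V/def2-TZVP//B3LYP-D3(BJ)/def2-SVP in the gas phase that comes to 23.4 kcal/mol. Treating the low modes after Grimme brings a barrier in free energy (low modes after Grimme, 1 atm) above the separated molecules at ωB97M-V/def2-TZVP//B3LYP-D3(BJ)/def2-SVP in the gas phase that comes to 24.0 kcal/mol. Then the standard state: the step has a barrier in free energy (harmonic, 1 M) above the separated molecules at ωB97M-V/def2-TZVP//B3LYP-D3(BJ)/def2-SVP in the gas phase that comes to 21.5 kcal/mol, and with Grimme's low modes it has a barrier in free energy (low modes after Grimme, 1 M) above the separated molecules at ωB97M-V/def2-TZVP//B3LYP-D3(BJ)/def2-SVP in the gas phase that comes to 22.1 kcal/mol.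

All of that starts from the separated molecules. Starting from the minimum at the reactant end instead, the step has a barrier in electronic energy above the complex of the two partners at ωB97M-V/def2-TZVP//B3LYP-D3(BJ)/def2-SVP in the gas phase that comes to 16.7 kcal/mol. Free energy from that same minimum gives a barrier in free energy (low modes after Grimme, 1 M) above the complex of the two partners at ωB97M-V/def2-TZVP//B3LYP-D3(BJ)/def2-SVP in the gas phase that comes to 17.3 kcal/mol. Now, how far apart do the two zeros lie? Counted from the complex of the two partners the barrier in electronic energy at B3LYP-D3(BJ)/def2-SVP in the gas phase is 10.3 kcal/mol higher than counted from the separated molecules. Keep basis-set superposition in mind: with a double-zeta basis, partners that sit close use each other's basis functions, so the complex and the saddle point both come out a few kcal/mol too low relative to the separated molecules.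

Last, where the step leads. The path has a reaction energy in electronic energy between the minima at the two ends of the path at ωB97M-V/def2-TZVP//B3LYP-D3(BJ)/def2-SVP in the gas phase that comes to -49.6 kcal/mol. It also has a reaction energy in electronic energy between the minima at the two ends of the path at B3LYP-D3(BJ)/def2-SVP in the gas phase that comes to -38.6 kcal/mol. The two sides have a reaction energy in electronic energy between the separate, relaxed molecules of the two sides at ωB97M-V/def2-TZVP//B3LYP-D3(BJ)/def2-SVP in the gas phase that comes to -56.7 kcal/mol. The blind forecast of -50.0 kcal/mol for the reaction energy in electronic energy between the separate, relaxed molecules of the two sides at ωB97M-V/def2-TZVP//B3LYP-D3(BJ)/def2-SVP in the gas phase came out 6.7 kcal/mol too high.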